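The bond to be made in `N[c:1]1[c:4](N)[cH:3][nH][cH:2]1>>N[C:1]1=[C:4](N)[CH:3]2N[CH:2]12` is C2-C3, and the two bonds to be given up as double bonds are C1-C2 and C4-C3. The steps classed with this one are steps that start from one molecule, taken from two public data sets and computed anew; they share one pattern of bonds with it: a carbon-carbon bond forms, an aromatic carbon-carbon bond becomes a double bond, two aromatic carbon-carbon bonds become single bonds and two aromatic carbon-nitrogen bonds become single bonds. Of a structure only the changing bonds, and which of them have an atom in common, decide on membership; 9 non-hydrogen atoms is the largest member's size. The reactant is a pyrrole, a five-membered ring of four carbons and one nitrogen, and that ring nitrogen carries a hydrogen. C2 and C3 are the two carbons bonded to the nitrogen, and each bears one hydrogen. C1 is joined to C2, C4 is joined to C3, and C1 and C4 are joined to each other; each of these two bears an amino group. C2 and C3 stand on either side of the nitrogen and share no bond in the reactant. Written with localised double bonds, the ring has its double bonds at C1-C2 and C4-C3, and each drops to a single bond, while C1-C4 rises to a double bond. The product is bicyclic: the new C2-C3 bond is shared by a three-membered ring, closed through the nitrogen, and a four-membered ring of C1, C4, C3 and C2. C1 and C4 now form the double bond of the four-membered ring, each bearing its amino group, and C2 and C3 are saturated carbons, each bearing one hydrogen and bonded to the nitrogen. Measured from the minimum at the reactant end of the path, the two barriers share one level, B3LYP-D3(BJ)/def2-SVP in the gas phase, which also gave geometries and harmonic frequencies; in this class one molecule passes through the saddle point. At absolute zero the vibrations still hold energy, the zero-point energy; its change up to the saddle point corrects the electronic barrier. This step's barrier: 98.3 kcal/mol in electronic energy, 95.9 kcal/mol with zero-point energy; the correction is -2.4 kcal/mol. 58 of this class's steps give a median correction of -2.4 kcal/mol; their middle four fifths span -2.9 kcal/mol to -1.6 kcal/mol; the step told here lies inside that range. On a further step of the class take 2.4 kcal/mol off the electronic barrier and keep a margin of 0.8 kcal/mol: that held in at least four of five counted steps. Applied here the rule yields 95.9 kcal/mol, the calculation 95.9 kcal/mol; that leaves 0.0 kcal/mol, which is inside the margin.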